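Two bonds have to be made in `Cl[C:6]#[N+:3][N-:7]c1ccccc1.CCC[C:4]#[N:5]>>CCC[c:4]1[n:7](-c2ccccc2)[n:3][c:6](Cl)[n:5]1`: C6-N5 and N7-C4. As for bonds to break, the drawing has none, and every old neighbour stays attached. C6 carries the chlorine, N7 carries the phenyl ring and C4 carries the propyl chain, while N3, with its formal positive charge, stands between C6 and the formally negative N7. C6-N3 and N5-C4 are drawn as triple bonds in the reactants, and both end up inside the new ring of five atoms. As drawn, from left to right, this step is a 1,3-dipolar cycloaddition of a nitrile imine to a cyano group. Partner A is `Cl[C:6]#[N+:3][N-:7]c1ccccc1`, which bears N3, C6 and N7, and partner B is `CCC[C:4]#[N:5]`, which bears C4 and N5.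

What has to be known? How close have the reacting atoms come at the saddle point, how far has each bond travelled, who gives electrons, what does the bending cost, and how high is the climb?

Distances come next. The saddle point shows C6-N5 at 2.11 Å and N7-C4 at 2.39 Å at the transition state. For comparison, the ring closes with a C6-N5 distance of 1.35 Å at the product end of the path and an N7-C4 distance of 1.37 Å.

Distances alone leave the progress of each bond open, and a measure of bonding is needed. The charges are IAO charges and the bond orders are of Wiberg's kind, in the IAO basis, at B3LYP-D3(BJ)/def2-SVP. C6-N5 has covered 21% of the way to its product bond order at the transition state, and N7-C4 has covered 13% of the way to its product bond order. What of the bonds already present in the partners? The optimised structure carries a bond order of 1.36 for N3-N7, a bond order of 1.99 for C6-N3 and a bond order of 2.64 for N5-C4. Where does this place the saddle point between the two ends? On average the two forming bonds stand at 17% of their change in bond order, and the transition state is early.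

Which partner gives electrons? Partner B has given up 0.03 e of charge at the transition state, and partner A has taken up 0.03 e of charge at the transition state. The frontier orbitals offer a second look at this question: the gap from the HOMO of partner A to the LUMO of partner B at B3LYP-D3(BJ)/def2-SVP, 6.8 eV, is larger than the gap from the HOMO of partner B to the LUMO of partner A at B3LYP-D3(BJ)/def2-SVP, 6.5 eV.

Now the cost of bending each partner into shape. Here the level is PBE0-D3(BJ)/def2-TZVP//B3LYP-D3(BJ)/def2-SVP in the gas phase, energies are told in electronic energy and a barrier is measured from the separated molecules, save where something else is named. The electronic distortion energy of partner B at B3LYP-D3(BJ)/def2-SVP in the gas phase, 2.8 kcal/mol, is smaller than that of partner A, 11.3 kcal/mol. Against this cost stands an electronic interaction energy of -10.8 kcal/mol between the two distorted partners at the transition state at B3LYP-D3(BJ)/def2-SVP in the gas phase.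

Does anything stop along the way? The path has a single stage. How high is the climb, then? The calculation gives a barrier that comes to 4.9 kcal/mol above the separated molecules, in electronic energy at PBE0-D3(BJ)/def2-TZVP//B3LYP-D3(BJ)/def2-SVP in the gas phase. And where does the step end? It ends at a reaction energy that comes to -87.2 kcal/mol between the separate, relaxed molecules of the two sides, in electronic energy at PBE0-D3(BJ)/def2-TZVP//B3LYP-D3(BJ)/def2-SVP in the gas phase.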